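Three bonds are at stake in `C[S@:4](=[O:6])[C:2]1(C2CC2)CC[CH2:1]1>>C[S:4][OH:6].C1CC1[C:2]1=[CH:1]CC1`: H1-O6 has to form, H1-C1 has to break, and C2-S4 has to break. As drawn, from left to right, this step is a sulfoxide syn elimination. I take nothing on trust here, so the drawing comes first, atom by atom. The reactant `C[S@:4](=[O:6])[C:2]1(C2CC2)CC[CH2:1]1` holds a four-membered carbon ring with a three-membered carbon ring attached to it. S4 carries a methyl group, is doubly bonded to O6 and is singly bonded to C2. C2 also carries the cyclopropyl group. C1 is the ring neighbour of C2, and H1 is one of the two hydrogens on C1. On the other side stand `C[S:4][OH:6]` and `[CH:1]1=[C:2](C2CC2)CC1`. In `C[S:4][OH:6]`, the former H1 is bonded to O6, and S4 keeps both its methyl group and O6, while S4-O6 drops to a single bond. The other product still holds both carbon rings. There C1-C2 rises to a double bond. So H1 has to pass from C1 to O6, and S4 has to part from C2.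

The rest needs the calculation, and its terms have to be fixed first. Unless the sentence names something else, read every energy as electronic energy at B3LYP-D3(BJ)/def2-SVP in the gas phase and every barrier as measured from the minimum at the reactant end of the path. By bond order is meant the Wiberg bond order in the IAO basis, by charge the IAO charge.

A drawing gives no distances, so I ask for them. Take H1, standing between C1 and O6, and take S4 at its link to C2. What separates these atoms at a point on the climb? The point at 27% of the stretch of the path in which the bonds change has an electronic energy at B3LYP-D3(BJ)/def2-SVP in the gas phase of 11.3 kcal/mol above the minimum at the reactant end of the path, with 1.84 Å for H1-O6 (bond order 0.08), 1.11 Å for H1-C1 (0.86), 2.27 Å for C2-S4 (0.62).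

Where does the transition state lie? The transition state is reached at 61% of the stretch of the path in which the bonds change. How high does it stand? The computed climb comes to a barrier of 22.6 kcal/mol at B3LYP-D3(BJ)/def2-SVP in the gas phase, in electronic energy, above the minimum at the reactant end of the path, next to a barrier of 35.7 kcal/mol at ωB97M-V/def2-TZVP//B3LYP-D3(BJ)/def2-SVP in the gas phase, in electronic energy, above the minimum at the reactant end of the path.

A sceptic asks next about the hydrogen. Do H1-C1 and H1-O6 change as a pair, or one after the other? Along the path H1-C1 and H1-O6 change together. Is one of these two further along at the transition state? H1-C1 and H1-O6 are about equally far along at the transition state. And where does C2-S4 reach the middle of its change? C2-S4 reaches half of its change at 55% of the stretch of the path in which the bonds change. Where does H1-O6 reach its own? H1-O6 reaches half of its change at 61% of that stretch. How far have the three bonds moved, taken as a group, at the transition state? At the transition state the three forming and breaking bonds stand, on average, at 53% of their change in bond order; under 40% counts as early and over 60% as late, so it is central; the per cent of the stretch measures something else, the place on the way. The path runs in one stage.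

One more check stands open, on the far side of the transition state. Look again at H1 on its way to O6, and at the gap between C2 and S4. What do these atoms show at a point beyond the saddle? The point at 75% of the stretch of the path in which the bonds change has an electronic energy at B3LYP-D3(BJ)/def2-SVP in the gas phase of 15.3 kcal/mol above the minimum at the reactant end of the path, with 1.01 Å for H1-O6 (bond order 0.72), 1.68 Å for H1-C1 (0.14), 2.64 Å for C2-S4 (0.13). The path goes on beyond the point at 75% of that stretch: the energy there is still 12.1 kcal/mol above the minimum at the product end of the path. The calculation arrives at a 3.2 kcal/mol reaction energy at B3LYP-D3(BJ)/def2-SVP in the gas phase, in electronic energy, between the minima at the two ends of the path. A basis as small as def2-SVP describes oxidised sulfur poorly. With the geometries unchanged, a better level, ωB97M-V/def2-TZVP, gives this step a reaction energy of +13.6 kcal/mol.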